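Notes to self on what "the barrier" means for this cycloaddition. Start from the drawing. The dipole `CC(C)[C:6]#[N+:2][O-:9]` has an isopropyl group on C6, then N2 with a formal plus charge and O9 with a formal minus charge. The alkene `[CH2:3]=[C:8](C)[N+](=O)[O-]` carries a methyl and a nitro group on C8, and C3 is a plain methylene end. Two bonds form: C6-C8 closes at the substituted carbon and O9-C3 closes at the methylene end. The product `CC(C)[C:6]1=[N:2][O:9][CH2:3][C@@:8]1(C)[N+](=O)[O-]` is a five-membered ring in which C8 has four non-hydrogen neighbours.

The forecaster reasoned that the nitro group pulls down the empty orbital of the alkene, so that the dipole's filled orbital should do the work and the climb should stay small for a cycloaddition. It thought that the groups gathering around C8 and the isopropyl on C6 would push the climb up somewhat, and that the nitro group's electronic help would compensate. For the reaction energy the forecaster argued that two pi systems would be traded for two new sigma bonds in an unstrained ring, which should release much energy. It expected the nitro group to take a bit back through lost conjugation with the former alkene.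

Convention before any energy: barriers are counted from the separated molecules; unless something else is named they are given in electronic energy, in the gas phase, at ωB97M-V/def2-TZVP//B3LYP-D3(BJ)/def2-SVP. For the saddle point, whose reacting atoms form a ring of five, the calculation gives a barrier in electronic energy above the separated molecules at ωB97M-V/def2-TZVP//B3LYP-D3(BJ)/def2-SVP in the gas phase that comes to 10.4 kcal/mol. On the height, the blind forecast of 13.0 kcal/mol for the barrier in electronic energy above the separated molecules at ωB97M-V/def2-TZVP//B3LYP-D3(BJ)/def2-SVP in the gas phase was 2.6 kcal/mol too high. The two sides of the equation are linked by a -45.6 kcal/mol reaction energy in electronic energy between the separate, relaxed molecules of the two sides at ωB97M-V/def2-TZVP//B3LYP-D3(BJ)/def2-SVP in the gas phase. The blind forecast of -40.0 kcal/mol for the reaction energy in electronic energy between the separate, relaxed molecules of the two sides at ωB97M-V/def2-TZVP//B3LYP-D3(BJ)/def2-SVP in the gas phase was 5.6 kcal/mol too high.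

Next question: from where do I count? The two partners form a complex on the way in, and taking that as the start I get a barrier in electronic energy above the complex of the two partners at ωB97M-V/def2-TZVP//B3LYP-D3(BJ)/def2-SVP in the gas phase that comes to 17.5 kcal/mol. At the level of the geometry itself, counted from the complex of the two partners the barrier in electronic energy at B3LYP-D3(BJ)/def2-SVP in the gas phase is 10.3 kcal/mol higher than counted from the separated molecules. The depth of the complex is no sharp number here: in a double-zeta basis close partners borrow each other's basis functions, and that lowers both the complex and the transition state by a few kcal/mol against the separated molecules.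

Then the level of theory, same geometries throughout: with the saddle point and the minima on both sides kept as optimised at B3LYP-D3(BJ)/def2-SVP, the barrier in electronic energy above the separated molecules in the gas phase comes to 5.4 kcal/mol at B3LYP-D3(BJ)/def2-SVP, 13.4 kcal/mol at B3LYP/6-31G(d), 4.3 kcal/mol at B3LYP-D3(BJ)/6-31G(d) and 10.4 kcal/mol at ωB97M-V/def2-TZVP. Against the geometry's own level, in electronic energy in the gas phase, the change from B3LYP-D3(BJ)/def2-SVP to B3LYP/6-31G(d)//B3LYP-D3(BJ)/def2-SVP raises the barrier, counted from the separated molecules, by 8.0 kcal/mol. For the other small-basis variant, in electronic energy in the gas phase, the change from B3LYP-D3(BJ)/def2-SVP to B3LYP-D3(BJ)/6-31G(d)//B3LYP-D3(BJ)/def2-SVP lowers the barrier, counted from the separated molecules, by 1.1 kcal/mol.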